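When `C#[N+][NH-]` meets `C#CCCCC`, which carbon of the alkyne bonds to which end of the other molecule?

Let's begin with what the two paths share: the same two starting molecules. They differ only in the way round these two meet. Here are the molecules again with labels. In `[CH:8]#[N+:1][NH-:9]`, the chain runs from C8 through the positively charged N1 to the negatively charged N9, which bears a hydrogen. In `CCCC[C:6]#[CH:2]`, C2 is the terminal carbon of the triple bond and C6 is the inner one, carrying the butyl chain. The two ends of the first molecule, C8 and N9, each need a partner among the two alkyne carbons, and there are two ways to pair them.

One way is the substituted carbon at nitrogen path, `[CH:8]#[N+:1][NH-:9].CCCC[C:6]#[CH:2]>>CCCC[c:6]1[nH:9][n:1][cH:8][cH:2]1`. Here C8-C2 forms and N9-C6 forms, so the carbon with the butyl chain ends up bonded to nitrogen. Walking round the product ring gives C6, N9, N1, C8, C2.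

The other way is the substituted carbon at carbon path, `[CH:8]#[N+:1][NH-:9].CCCC[C:6]#[CH:2]>>CCCC[c:6]1[cH:8][n:1][nH:9][cH:2]1`. Here C8-C6 forms and N9-C2 forms, so the carbon with the butyl chain ends up bonded to carbon. Its ring runs C6, C8, N1, N9, C2. Each product has a ring of five atoms.

That leaves three open questions. How far have the new bonds come at each transition state? How high is each barrier? Can the two barriers be told apart?

At each transition state the reacting atoms form a ring of five atoms. To follow the bonds we need a scale: bond orders are Wiberg bond orders in the IAO basis, at B3LYP-D3(BJ)/def2-SVP. Over the whole of either path, the computed orders of N1-N9, C8-N1 and C2-C6 go down.

Take the substituted carbon at nitrogen path up to its saddle point. There, C8-C2 has made 18% of its change in bond order at the transition state of the substituted carbon at nitrogen path, and N9-C6 has made 14% of its change in bond order. On average the two forming bonds stand at 16% of their change in bond order.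

Now the rival path. At its saddle point, C8-C6 has made 18% of its change in bond order at the transition state of the substituted carbon at carbon path, and N9-C2 has made 16% of its change in bond order. On average the two forming bonds stand at 17% of their change in bond order.

Next come the energies. The setting, unless another is named: electronic energy, ωB97M-V/def2-TZVP//B3LYP-D3(BJ)/def2-SVP, the gas phase, with a barrier measured from the separated molecules. The barrier in electronic energy above the separated molecules at ωB97M-V/def2-TZVP//B3LYP-D3(BJ)/def2-SVP in the gas phase on the substituted carbon at carbon path, 10.6 kcal/mol, and that on the substituted carbon at nitrogen path, 9.7 kcal/mol, are about the same. Set side by side, the barrier in electronic energy above the separated molecules at ωB97M-V/def2-TZVP//B3LYP-D3(BJ)/def2-SVP in the gas phase of the substituted carbon at nitrogen path and that of the substituted carbon at carbon path lie 0.9 kcal/mol apart, which counts as about the same. The substituted carbon at nitrogen path and the substituted carbon at carbon path lie too close to name a winner.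

What about the two products? The reaction energy in electronic energy between the separate, relaxed molecules of the two sides at ωB97M-V/def2-TZVP//B3LYP-D3(BJ)/def2-SVP in the gas phase on the substituted carbon at nitrogen path, -110.9 kcal/mol, is lower than that on the substituted carbon at carbon path, -109.0 kcal/mol.

Let's return to the saddle points and compare them directly. How far along are they? The mean share of their change in bond order that the two forming bonds have made at the transition state of the substituted carbon at carbon path, 17%, and that at the transition state of the substituted carbon at nitrogen path, 16%, are about the same. Placed on the path, the transition state is early in both paths.

How evenly are the two new bonds shared out at each saddle point? The measure for that is the synchronicity, and the synchronicity at the transition state of the substituted carbon at carbon path, 0.94, is larger than that at the transition state of the substituted carbon at nitrogen path, 0.86. Looking closer at one of the two, C8-C6 and N9-C2 are about equally far along at the transition state of the substituted carbon at carbon path.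

One last pair of numbers comes from the level used for the geometries. For the rival path, the calculation comes to a barrier of 7.7 kcal/mol in electronic energy above the separated molecules at B3LYP-D3(BJ)/def2-SVP in the gas phase on the substituted carbon at carbon path. Beside it stands a barrier of 6.7 kcal/mol in electronic energy above the separated molecules at B3LYP-D3(BJ)/def2-SVP in the gas phase on the substituted carbon at nitrogen path.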